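In `C[C@H]1[C@H]2[CH2:9][O:1][C@@H]12`, the reacting carbon C9 is a methylene carbon bearing H9a and H9b, and it is bonded to the oxygen O1 and to a ring-fusion carbon. O1 has two neighbours, C9 and the second ring-fusion carbon, and these four atoms make up a four-membered ring. The two ring-fusion carbons are bonded to each other, and each bears one hydrogen. Both are also bonded to a third carbon, which closes a three-membered carbocycle that shares the ring-fusion bond with the four-membered ring. That third carbon carries one hydrogen and a methyl group. The methyl group stands on neither C9 nor O1, nor on an atom bonded to either of them. The reaction as drawn is `C[C@@H]1[C@H]2[C@@H]1[CH2:9][O:1]2>>C[C@@H]1[C@H]2[C@@H]1[C-:9]=[O+:1]2.[H][H]`. A class means here the same pattern of bonds that form, break or change their order, between the same elements; its members are steps of two public data sets, computed anew.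

Both hydrogens in this step come from the same carbon. C9-H9a breaks and C9-H9b breaks, while H9a-H9b forms, and this new bond makes up the whole of the second product, `[H][H]`. C9-O1 rises to a double bond. At the saddle point, C9, H9a and H9b form a three-membered ring, and C9-O1 lies outside it. The new feature of `C[C@H]1[C@H]2[C-:9]=[O+:1][C@@H]12` is its double bond between C9 and O1 within the four-membered ring, where C9 now bears no hydrogen and a formal negative charge, and O1 bears a formal positive charge. The drawn structures place no bond change in the three-membered carbocycle, at the methyl group or at the ring-fusion hydrogens.

The geometries come from B3LYP-D3(BJ)/def2-SVP; the barriers, electronic energies in the gas phase, count from the minimum at the reactant end of the path. This step's barrier is 94.3 kcal/mol at M06-2X/def2-TZVP and 91.7 kcal/mol at ωB97M-V/def2-TZVP: it moves by -2.6 kcal/mol. The class's own record, 75 steps computed alike: a median move of -2.8 kcal/mol, eight of ten from -3.0 kcal/mol to -2.5 kcal/mol: this step lies inside that span. What to allow for on a next step of this class computed alike: 0.3 kcal/mol around the barrier at M06-2X/def2-TZVP with the class's median added, as in eight of ten or more of these steps. This step's own sum, 91.5 kcal/mol, misses its barrier at ωB97M-V/def2-TZVP by 0.2 kcal/mol: within the allowance; with nothing added the two barriers lie 2.6 kcal/mol apart; this step is itself among the 75 steps counted.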